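`C[C@H:8]1[CH:7]=[C:3](c2cccc(Cl)c2)[CH2:9][S:6]1(=O)=O`

I start with what stays the same. Both reactants are five-membered rings: S6 with its two oxygens, C9 as a methylene, C8 carrying a methyl group, and a double bond between C7 and C3. Both reactions take the same course. C8-S6 breaks and C9-S6 breaks, sulfur dioxide leaves, and a diene remains. In that diene C8-C7 rises to a double bond, C3-C9 rises to a double bond, and C7-C3 drops to a single bond. I can write this out for one member: `C[C@H:8]1[CH:7]=[C:3](c2cccc(Cl)c2)[CH2:9][S:6]1(=O)=O>>C/[CH:8]=[CH:7]/[C:3](c1cccc(Cl)c1)=[CH2:9].O=[S:6]=O`.

Now what differs. It is one group, on C3. One reactant carries 3-chlorophenyl, `C[C@H:8]1[CH:7]=[C:3](c2cccc(Cl)c2)[CH2:9][S:6]1(=O)=O`. The other carries acetoxymethyl, `CC(=O)OC[C:3]1=[CH:7][C@H:8](C)[S:6](=O)(=O)[CH2:9]1`. C3 holds neither breaking bond. It sits next to C9, which loses S6, and two bonds from C8 by way of C7.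

That gives me my questions. How high is each barrier? Does a change next to C9 reach C9-S6 alone, or C8-S6 as well?

I need energies now. Energies are given in electronic energy at ωB97M-V/def2-TZVP//B3LYP-D3(BJ)/def2-SVP in the gas phase, unless something else is named, and a barrier is counted from the reactant at its lowest located minimum. I take the barriers of the pair. From the acetoxymethyl member to the 3-chlorophenyl member the barrier in electronic energy above the reactant at its lowest located minimum at ωB97M-V/def2-TZVP//B3LYP-D3(BJ)/def2-SVP in the gas phase goes up by 1.7 kcal/mol, from 30.7 kcal/mol to 32.4 kcal/mol.

On to the transition states, one bond at a time. I go to C9-S6, the bond beside the changed group. C9-S6 at the transition state of the 3-chlorophenyl member, 2.14 Å, is shorter than that bond at the transition state of the acetoxymethyl member, 2.22 Å. Then C8-S6, across the ring. C8-S6 at the transition state of the 3-chlorophenyl member, 2.45 Å, is longer than that bond at the transition state of the acetoxymethyl member, 2.40 Å. Next I compare the two distances inside each member. C9-S6 at the transition state of the 3-chlorophenyl member, 2.14 Å, is shorter than C8-S6, 2.45 Å, and C9-S6 at the transition state of the acetoxymethyl member, 2.22 Å, is shorter than C8-S6, 2.40 Å.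

Lengths are one measure. Bond orders are another. Bond orders are Wiberg bond orders in the IAO basis, at B3LYP-D3(BJ)/def2-SVP. How far have the two breaking bonds come? The mean share of their change in bond order that the two breaking bonds have made at the transition state of the acetoxymethyl member, 54%, and that at the transition state of the 3-chlorophenyl member, 53%, are about the same. Which bond of the 3-chlorophenyl member has come further? At the transition state of the 3-chlorophenyl member, C9-S6 is less advanced than C8-S6. How evenly do the two bonds change? The synchronicity at the transition state of the 3-chlorophenyl member, 0.81, is smaller than that at the transition state of the acetoxymethyl member, 0.87. Where on the path does the saddle point sit? The transition state is central in both members.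

Where does the step end? The reaction energy in electronic energy between the separate, relaxed molecules of the two sides at ωB97M-V/def2-TZVP//B3LYP-D3(BJ)/def2-SVP in the gas phase for the acetoxymethyl member, 17.7 kcal/mol, and that for the 3-chlorophenyl member, 17.9 kcal/mol, are about the same.

I set a second pair of barriers here. The barrier in electronic energy above the reactant at its lowest located minimum at B3LYP-D3(BJ)/def2-SVP in the gas phase for the 3-chlorophenyl member, 19.7 kcal/mol, is higher than that for the acetoxymethyl member, 16.2 kcal/mol.

I return to the bond beside the group. Does the C9-S6 distance at the transition state go along with the barrier in this pair?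

In this pair the lower barrier in electronic energy above the reactant at its lowest located minimum at ωB97M-V/def2-TZVP//B3LYP-D3(BJ)/def2-SVP in the gas phase goes with the longer C9-S6 distance at the transition state.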